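Which bonds have to be made and broken, and between which labelled atoms? The step as drawn is `CCC(=O)[N-:5][N+:1](C)=[CH2:8].CS[C:6]#[CH:7]>>CCC(=O)[N:5]1[N:1](C)[CH2:8][CH:7]=[C:6]1SC`.

The step drawn here, read from left to right, is a 1,3-dipolar cycloaddition of an azomethine imine to an alkyne.

What reacts on the left? The azomethine imine `[CH2:8]=[N+:1](C)[N-:5]C(=O)CC` is an open chain of three reacting atoms: a methylene end, C8, is doubly bonded to N1, which carries the formal positive charge, and N5 at the other end carries the formal negative charge. The alkyne `[CH:7]#[C:6]SC` has its triple bond between C6 and C7.

What stands on the right? One molecule, `CCC(=O)[N:5]1[C:6](SC)=[CH:7][CH2:8][N:1]1C`, with no formal charges, built on a five-membered ring of N5, N1, C8, C7 and C6.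

Which bonds are new? Two bonds form, both between the partners: C8-C7 is a new bond, and N5-C6 closes the ring.

Which atoms do these bonds join? C8, with its two hydrogens, meets C7, the alkyne carbon that bears a hydrogen. N5, which bears a propanoyl group, meets C6, the alkyne carbon that bears a methylsulfanyl group. N1 bears a methyl group.

Which bonds are weakened in the drawing? C8-N1 drops to a single bond. C7-C6, triple on the left, is a double bond on the right.

A reaction energy here is the product side's energy less the reactant side's, taken between the separate, relaxed molecules of the two sides; throughout this class two molecules become one; geometries, harmonic frequencies and energies are all computed at B3LYP-D3(BJ)/def2-SVP in the gas phase; 298.15 K, every species an ideal gas at 1 atm.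

The correction of this step is +18.5 kcal/mol: its reaction energy is -63.9 kcal/mol in electronic energy and -45.4 kcal/mol in free energy.

By itself the entropy term is +15.4 kcal/mol: of two molecules' translation and rotation only one molecule's is left in the product; beside the entropy term stands +3.1 kcal/mol of zero-point energy and thermal enthalpy.

For the 22,021 computed steps of whatever class in which two molecules become one, the largest with 28 non-hydrogen atoms, +18.1 kcal/mol is the median correction, and from +16.1 kcal/mol to +19.7 kcal/mol lie four in five; for a step whose class is not counted, that gives: electronic reaction energy plus 18.1 kcal/mol, margin 2.0 kcal/mol. That margin comes from the classes counted, most of them cycloadditions, and does not hold for every class: many steps that join two molecules add only about 15 kcal/mol.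

Counting this class alone, 137 steps give a median correction of +18.1 kcal/mol, four in five between +16.6 kcal/mol and +19.4 kcal/mol; this step's own correction lies inside that range.

To estimate the reaction energy in free energy of a further step of this class, add 18.1 kcal/mol to its electronic reaction energy and allow 1.5 kcal/mol, that range's farthest reach from its median; a margin here is on the correction alone, not on the reaction energy's own accuracy.

Here the rule by the count of molecules yields -45.8 kcal/mol and the calculation -45.4 kcal/mol: a gap of 0.4 kcal/mol, inside that rule's margin of 2.0 kcal/mol.

With the class known, -63.9 kcal/mol plus 18.1 kcal/mol comes to -45.8 kcal/mol, which leaves 0.4 kcal/mol to the computed -45.4 kcal/mol, inside the class's margin of 1.5 kcal/mol; of the two rules neither lands nearer.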